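The bonds to make and to break are read from `O=c1o[cH:1][c:9](C(F)(F)F)[cH:8][cH:7]1.C[C:5]#[C:2]Br>>C[C:5]1=[C:2](Br)[C@@H:1]2OC(=O)[C@H:7]1[CH:8]=[C:9]2C(F)(F)F`. The step drawn here, read from left to right, is a Diels-Alder reaction of a 2-pyrone with an alkyne.

One reactant, `O=c1[cH:7][cH:8][c:9](C(F)(F)F)[cH:1]o1`, is a six-membered ring of one oxygen and five carbons, with a carbonyl carbon between the ring oxygen and C7. In its alternating drawing, the four carbons C1, C9, C8 and C7 form a diene, with C1-C9 and C7-C8 as the double bonds and C8-C9 as the single bond between them. The two ends of this diene are the reacting atoms. C1 carries a hydrogen and is bonded to the ring oxygen; C7 carries a hydrogen and is bonded to the carbonyl carbon. A trifluoromethyl group stands on C9, and C8 carries a hydrogen. The other reactant, `C[C:5]#[C:2]Br`, is an alkyne whose two reacting atoms bear different groups: a methyl group on C5 and a bromine atom on C2.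

Two bonds form, C7-C5 and C1-C2, and each joins an end of the diene to a carbon of the alkyne. C8-C9 rises to a double bond, while C7-C8 and C9-C1 each drop to a single bond. C5-C2, a triple bond in the alkyne, is a double bond in the product. The product, `C[C:5]1=[C:2](Br)[C@@H:1]2OC(=O)[C@H:7]1[CH:8]=[C:9]2C(F)(F)F`, is a bicyclic lactone with C1 and C7 as its bridgeheads, both drawn as stereocentres. Three bridges of two atoms each link them: C2 and C5, C9 and C8, and the ring oxygen with the carbonyl carbon.

All energies are electronic energies in the gas phase; a reaction energy is the difference between the separate, relaxed molecules of the two sides; the geometries come from B3LYP-D3(BJ)/def2-SVP and stay the same at both levels. For this step the calculation gives a reaction energy of -43.0 kcal/mol at B3LYP-D3(BJ)/def2-SVP and of -36.9 kcal/mol at B3LYP-D3(BJ)/def2-TZVP, a shift of +6.1 kcal/mol. In this class, with 389 steps counted, the shift has a median of +7.0 kcal/mol, eight of ten from +6.3 kcal/mol to +8.0 kcal/mol; this step, one of those counted, lies under that span. Given a further step of the class, the reaction energy at B3LYP-D3(BJ)/def2-TZVP is estimated as the one at B3LYP-D3(BJ)/def2-SVP plus 7.0 kcal/mol, give or take 1.0 kcal/mol, that span's farthest reach from its median; the margin is on the shift between the two levels alone, not on how accurate either level is. On this step: -43.0 kcal/mol plus 7.0 kcal/mol gives -36.0 kcal/mol; at B3LYP-D3(BJ)/def2-TZVP the calculation gives -36.9 kcal/mol; the two values lie 0.9 kcal/mol apart, inside the margin; a step beyond the span's end nearer the median can still lie inside the margin, which is the span's longer side. With the geometries unchanged, a better level, ωB97M-V/def2-TZVP, gives this step a reaction energy of -45.2 kcal/mol.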